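Look at the reactant as drawn, `C=[C:6](C/[CH:2]=[CH:4]\N)[CH:3]=O`, and ask what sits on each reacting atom. C6 carries three things: a terminal methylene group joined to it by a double bond, the formyl carbon C3, and a saturated methylene link. That link leads to C2, and C2 is doubly bonded to C4, the carbon that bears the amino group. Now the product, `C=[C:6]1C[CH:2]1[CH:4](N)[CH:3]=O`. C6 and C2 are joined, and with the methylene link between them they close a ring of three carbons. The formyl group has left C6 and stands on C4, next to the amino group. So the list of changes is short: C6-C2 forms, C3-C4 forms, C6-C3 breaks, and C4-C2 drops to a single bond. The four reacting atoms C6, C2, C4 and C3 make up a ring of four at the transition state.

What would you expect from the drawing alone? A forecaster who saw only the structures reasoned that the amino nitrogen would push electrons through C4 and C2 onto C6. It thought that C4 would then be left able to accept the formyl carbon. The forecaster pictured the ring closure as a first stage and expected the shift of the formyl group to come as a second stage, so the path should run in two stages. Within the shift, the forecaster argued that C3 would be shared between C6 and C4 for a while, so that C3-C4 should change before C6-C3. The forecaster judged that the closing of a small ring and a separation of charge in a medium that offers no help should cost energy, and it guessed a barrier on that footing. The transition state should, it thought, be central.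

Now walk along the computed path. Two conventions before any number: unless something else is named, an energy here is an electronic energy at B3LYP-D3(BJ)/def2-SVP in the gas phase, and a barrier is counted from the minimum at the reactant end of the path; and by bond order is meant the Wiberg bond order in the IAO basis, by charge the IAO charge.

Where do the atoms stand at the start of the stretch? Keep your eye on the two contacts that are to become bonds and on the bond that still holds the formyl group: at 2% of the stretch of the path in which the bonds change the electronic energy at B3LYP-D3(BJ)/def2-SVP in the gas phase is 31.6 kcal/mol above the minimum at the reactant end of the path, with C6-C2 at 2.16 Å (bond order 0.05), C3-C4 at 2.35 Å (0.07), C6-C3 at 1.52 Å (0.97).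

Next, go to the top of the profile and look at the same three bonds again. There, at 57% of that stretch the energy is 79.3 kcal/mol, with C6-C2 at 1.77 Å (bond order 0.45), C3-C4 at 1.66 Å (0.74), C6-C3 at 1.72 Å (0.65). Compare the three bond orders for yourself with those at the start.

Which bond moves when? On the two bonds at the formyl carbon, the blind forecast that C3-C4 would change before C6-C3 along the path holds: along the path C6-C3 lags behind C3-C4. For the pair of new bonds, along the path C3-C4 changes before C6-C2. That order goes against the forecaster's guess that the ring closure would come first. Does that amount to separate stages? The blind forecast that the path would run in two stages does not hold: the path has a single stage.

Where on the path is the top? The forecast that the transition state would be central holds: judged by how far the bond changes have come, the transition state is central.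

How high is it? The climb to the saddle point is a barrier in electronic energy above the minimum at the reactant end of the path at B3LYP-D3(BJ)/def2-SVP in the gas phase that comes to 79.3 kcal/mol. A single-point energy on the same geometries yields a barrier in electronic energy above the minimum at the reactant end of the path at ωB97M-V/def2-TZVP//B3LYP-D3(BJ)/def2-SVP in the gas phase that comes to 77.8 kcal/mol. As to the height, the blind forecast of 35.0 kcal/mol for the barrier in electronic energy above the minimum at the reactant end of the path at B3LYP-D3(BJ)/def2-SVP in the gas phase was 44.3 kcal/mol too low.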